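`C[C:8](=[O:9])[C@H:6](c1ccncc1)[SiH3:2]>>C/[C:8]([O:9][SiH3:2])=[CH:6]/c1ccncc1`

`C[C:8](=[O:9])[C@H:6](C(F)(F)F)[SiH3:2]>>C/[C:8]([O:9][SiH3:2])=[CH:6]/C(F)(F)F`

As drawn, from left to right, either reaction is a 1,3-shift of a silyl group from carbon to oxygen.

Note to self, starting with what stays put: the 4-pyridyl member and the trifluoromethyl member share the same reacting core. Each reactant is a methyl ketone, with C8 as the carbonyl carbon, double-bonded to O9 and carrying the methyl group. C8 is joined to C6, the carbon next to the carbonyl. C6 has four substituents: C8, a hydrogen, the silyl group through Si2, and the group that varies.

Now the bonds, the same in both. Si2-O9 forms and Si2-C6 breaks. C6-C8 rises to a double bond, and C8-O9 drops to a single bond.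

The one change between the members is the group on C6. In the 4-pyridyl member it is a six-membered pyridine ring, attached through the ring carbon opposite the nitrogen. In the trifluoromethyl member it is a carbon bearing three fluorines. Either group is bonded directly to C6, which is one end of the bond that breaks. No bond inside the group changes as drawn.

Each product is a silyl enol ether: O9 bears the silyl group, C8 keeps the methyl group, and C6 keeps its hydrogen and the varied group.

No lower barrier is named where the two lie within 1.0 kcal/mol; the geometries come from the gas phase for both media; the kind of energy and the level stay the same throughout: electronic energy, at B3LYP-D3(BJ)/def2-SVP; the two barriers have the same kind of zero: the reactant at its lowest located minimum.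

The 4-pyridyl member comes to a barrier of 30.6 kcal/mol in the gas phase, the trifluoromethyl member to one of 31.8 kcal/mol; the gap is 1.2 kcal/mol, and the lower barrier is the 4-pyridyl member's.

In a conductor-like polarizable continuum model of acetonitrile one finds a barrier of 30.6 kcal/mol for the 4-pyridyl member and of 31.4 kcal/mol for the trifluoromethyl member; with 0.8 kcal/mol between the two, the barriers are too close to call.

From the gas phase to the conductor-like model of acetonitrile the 4-pyridyl member's barrier moves by 0.0 kcal/mol and the trifluoromethyl member's by -0.4 kcal/mol; the gap, the trifluoromethyl member's barrier less the 4-pyridyl member's, goes from +1.2 kcal/mol to +0.8 kcal/mol: a move of 0.4 kcal/mol.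

Among 196 counted pairs that 185 reactions of the class form, by size, the median move is 0.8 kcal/mol for a barrier and 0.5 kcal/mol for a gap, and eight gaps of ten move by 0.9 kcal/mol or less; 127 of the pairs have a gap that is called in the gas phase: in the conductor-like model of acetonitrile the order is kept in 114 of these, turned round in none and too close to call in 13; this pair is one of those counted.

Where a further pair of the class comes in, the gap in the gas phase stands for the gap in the conductor-like model of acetonitrile, give or take 0.9 kcal/mol in eight cases of ten; against a gap's 0.5 kcal/mol, a barrier's own median move is 0.8 kcal/mol: more, but not twice as much; what is counted is what the change of medium does to a pair's gap, not the error of the continuum model.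

This pair's own move of the gap, 0.4 kcal/mol, lies within the 0.9 kcal/mol that covers eight cases of ten; the pair's order, called in the gas phase, comes too close to call in the conductor-like model of acetonitrile.

How often such an estimate holds was counted on some computed cases of the class; for further cases it may hold less often.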